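`O=[C:1]=[CH:7]F.c1csc([CH:2]=[O:8])c1`

C7-C2 forms and C1-O8 forms: those are the two new bonds to make. C7-C1 drops to a single bond, and C2-O8 drops to a single bond. Nothing comes off either molecule; every atom of the two reactants ends up in the product.

Now the molecules, for my own reference. One reactant is fluoroketene, `O=[C:1]=[CH:7]F`. C1 is the middle carbon of its cumulated unit, double-bonded to its oxygen on one side and to C7 on the other, with no other group on it. C7 bears one fluorine and one hydrogen. The other reactant is the aldehyde of thiophene, `c1csc([CH:2]=[O:8])c1`. C2 is the aldehyde carbon, double-bonded to O8, and it bears one hydrogen and the thiophene, attached through the ring carbon next to sulfur. Thiophene is a five-membered ring holding one sulfur atom. As drawn, that ring has no part in the bond changes.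

The product is `O=[C:1]1[C@H:7](F)[C@@H:2](c2cccs2)[O:8]1`, a lactone built on a four-membered ring. Going round that ring: C1, C7, C2, O8, then back to C1. C1 is now the lactone carbonyl carbon and keeps its original oxygen as a double bond outside the ring. O8 is the ring oxygen, bound to C1 and C2. C7 is a ring carbon that still carries its fluorine and hydrogen. C2 is a ring carbon that still carries its hydrogen and the thiophene. The fluorine and the thiophene therefore end up on neighbouring ring carbons, and both of those carbons are stereocentres as drawn.

This reaction's class has a card, which rests on 40 reactions of our own computing; each is, as drawn, a [2+2] cycloaddition of a ketene with a carbonyl compound to a beta-lactone, and has a path that joins its two ends; all of them pair a monosubstituted ketene with an aromatic aldehyde. Energies are electronic energies at ωB97M-V/def2-TZVP//B3LYP-D3(BJ)/def2-SVP in the gas phase; a barrier counts from the separated molecules. On the card the middle eight tenths of the barriers run from 12.4 kcal/mol to 24.0 kcal/mol, around a median of 19.0 kcal/mol. With each member left out in turn, the median of the others misses its barrier by 3.7 kcal/mol on the mean and comes within two kcal/mol for 30% of them. This reaction's own estimate, made without it, is 19.1 kcal/mol. The calculation gives a barrier of 9.9 kcal/mol. Among the card's barriers this one lies under the lower end of the span that holds eight of ten. The estimate is 9.2 kcal/mol too high; this miss is larger than the card's mean error, 3.7 kcal/mol. At the saddle point, C7-C2: between 2.45 Å and 2.60 Å in eight of ten of the card's reactions, 2.54 Å by the card's estimate, 2.64 Å in the calculation; C1-O8: between 1.62 Å and 1.78 Å in eight of ten of the card's reactions, 1.70 Å by the card's estimate, 1.72 Å in the calculation. The saddle point is early, judged by how far the bond changes have come.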